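Notes to self on the ring opening of `Nc1[nH]ccc1O`, with labels `N[c:1]1[c:3]([OH:2])[cH:7][cH:6][nH:5]1`.

What sits where, read straight off the drawing. The reactant is a five-membered ring made of C1, C3, C7, C6 and N5. C1 carries an amino group and is joined to both C3 and N5. C3 carries the hydroxyl group, whose oxygen is O2. C7 and C6 each carry one hydrogen, and N5 carries a hydrogen too. The product is `[H]/[N:5]=[CH:6]/[CH:7]=[C:3]=[C:1](N)[OH:2]`, an open chain.

Comparing the two drawings gives the bond changes. C1-O2 forms and C3-O2 breaks, so the hydroxyl group moves from C3 to its neighbour C1 and ends up on the same carbon as the amino group. C1-N5 breaks, and that is what opens the ring. In the chain, C3-C7 rises to a double bond, C7-C6 drops to a single bond, and C6-N5 rises to a double bond. C3 now holds two double bonds, one to C1 and one to C7, and N5 keeps its hydrogen at the imine end. At the saddle point the reacting atoms form a ring of six atoms.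

The saddle point and the minima on both sides were optimised at B3LYP-D3(BJ)/def2-SVP; every other level is a single point on those geometries.

Questions to keep open. How high is the climb at the geometry's own level? What do the other levels give for the same climb? How many kcal/mol does the reaction energy come to at each level? What does the dispersion term alone do to the barrier?

Convention for everything below: barriers are counted from the minimum at the reactant end of the path; unless something else is named they are given in electronic energy, in the gas phase, at B3LYP-D3(BJ)/def2-SVP.

Barriers, one functional after another. The calculation gives a barrier of 106.8 kcal/mol in electronic energy above the minimum at the reactant end of the path at B3LYP-D3(BJ)/def2-SVP in the gas phase. With the dispersion term left out it gives a barrier of 105.5 kcal/mol in electronic energy above the minimum at the reactant end of the path at B3LYP/def2-SVP//B3LYP-D3(BJ)/def2-SVP in the gas phase. The next functional gives a barrier of 111.2 kcal/mol in electronic energy above the minimum at the reactant end of the path at M06-2X/def2-TZVP//B3LYP-D3(BJ)/def2-SVP in the gas phase. The remaining one gives a barrier of 108.2 kcal/mol in electronic energy above the minimum at the reactant end of the path at ωB97M-V/def2-TZVP//B3LYP-D3(BJ)/def2-SVP in the gas phase.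

Reaction energies, same order. The calculation gives a reaction energy of 44.6 kcal/mol in electronic energy between the minima at the two ends of the path at B3LYP-D3(BJ)/def2-SVP in the gas phase. Next comes a reaction energy of 43.4 kcal/mol in electronic energy between the minima at the two ends of the path at B3LYP/def2-SVP//B3LYP-D3(BJ)/def2-SVP in the gas phase. Then comes a reaction energy of 44.7 kcal/mol in electronic energy between the minima at the two ends of the path at M06-2X/def2-TZVP//B3LYP-D3(BJ)/def2-SVP in the gas phase. The remaining value is a reaction energy of 43.8 kcal/mol in electronic energy between the minima at the two ends of the path at ωB97M-V/def2-TZVP//B3LYP-D3(BJ)/def2-SVP in the gas phase.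

Now the shifts against the geometry's own level. On the dispersion term, the calculation finds that at B3LYP-D3(BJ)/def2-SVP, in electronic energy, the D3(BJ) dispersion term raises the barrier, counted from the minimum at the reactant end of the path, by 1.3 kcal/mol. For the change of functional and basis set, going from B3LYP-D3(BJ)/def2-SVP to M06-2X/def2-TZVP//B3LYP-D3(BJ)/def2-SVP, in electronic energy in the gas phase, raises the barrier, counted from the minimum at the reactant end of the path, by 4.4 kcal/mol. For the remaining level, going from B3LYP-D3(BJ)/def2-SVP to ωB97M-V/def2-TZVP//B3LYP-D3(BJ)/def2-SVP, in electronic energy in the gas phase, raises the barrier, counted from the minimum at the reactant end of the path, by 1.4 kcal/mol.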